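`C[O:9][C:3](=[C:7]=[NH:6])[C-:1]=[NH2+:5]`

Ring where the bonds change: three atoms at the saddle point, namely O9, C3 and C7. The methoxy oxygen O9 sits on C3 in the reactant `C[O:9][C:3](=[C:7]=[NH:6])[C-:1]=[NH2+:5]` and on the neighbouring carbon C7 in the product `[H]/[N:6]=[C:7](\[O:9]C)[C:3]#[C:1][NH2:5]`. In the labelled drawing, C7-O9 forms and O9-C3 breaks, both in the same step. The methyl group stays on O9 throughout.

The rest of the skeleton, read off the drawings. C3-C1 is drawn single in the reactant and triple in the product. C7-C3 drops to a single bond. The reactant carries formal charges, minus on C1 and plus on N5. The product is drawn with none, and N5 ends as a plain amino group on the alkyne carbon C1. N6 keeps its hydrogen.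

The saddle point and the minima on both sides were optimised at B3LYP-D3(BJ)/def2-SVP in the gas phase. The other levels are single points on those structures.

Questions for myself. How high is the barrier for moving O9 across? How much does that number move when the level changes? What does the dispersion term do to it?

Convention for these notes: what follows is electronic energy at B3LYP-D3(BJ)/def2-SVP in the gas phase wherever nothing else is named, with each barrier counted from the minimum at the reactant end of the path.

Shifts come ahead of the absolute values. Dispersion term: at B3LYP-D3(BJ)/def2-SVP, in electronic energy, the D3(BJ) dispersion term moves the barrier, counted from the minimum at the reactant end of the path, by 0.2 kcal/mol, which counts as about the same. Then the change of level: going from B3LYP-D3(BJ)/def2-SVP to M06-2X/def2-TZVP//B3LYP-D3(BJ)/def2-SVP, in electronic energy in the gas phase, raises the barrier, counted from the minimum at the reactant end of the path, by 6.8 kcal/mol.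

Now the barriers themselves: keeping the structures of the saddle point and of the minima on both sides as B3LYP-D3(BJ)/def2-SVP gave them, the barrier in electronic energy above the minimum at the reactant end of the path in the gas phase is 32.8 kcal/mol at B3LYP-D3(BJ)/def2-SVP, 32.5 kcal/mol at B3LYP/def2-SVP and 39.6 kcal/mol at M06-2X/def2-TZVP.

Reaction energies get their own paragraph. For the geometry's own level the calculation finds a reaction energy in electronic energy between the minima at the two ends of the path at B3LYP-D3(BJ)/def2-SVP in the gas phase that comes to -26.1 kcal/mol. Next comes a reaction energy in electronic energy between the minima at the two ends of the path at B3LYP/def2-SVP//B3LYP-D3(BJ)/def2-SVP in the gas phase that comes to -26.5 kcal/mol. The remaining single point yields a reaction energy in electronic energy between the minima at the two ends of the path at M06-2X/def2-TZVP//B3LYP-D3(BJ)/def2-SVP in the gas phase that comes to -28.2 kcal/mol.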